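The isopropyl member: `CC(C)[C:7]([CH-:4][N+:9](C)=[CH2:2])=[C:1](C)[CH3:3]>>CC(C)/[C:7](=[CH:4]/[N:9](C)[CH3:2])[C:1](C)=[CH2:3]`. The acetyl member: `CC(=O)[C:7]([CH-:4][N+:9](C)=[CH2:2])=[C:1](C)[CH3:3]>>CC(=O)/[C:7](=[CH:4]/[N:9](C)[CH3:2])[C:1](C)=[CH2:3]`. The two reactions shown share their class: either one, taken from left to right as drawn, is a [1,6] shift of hydrogen from a methyl group, cis to the dipole on the far carbon of the vinyl group, to the methylene end of a vinyl azomethine ylide, giving an N-methyl-1-aminodiene.

The single change between the two structures is one group: an isopropyl group in the isopropyl member, an acetyl group in the acetyl member. On the left-hand side of each reaction stands the ylide, with a formal positive charge on N9, which is double-bonded to the methylene carbon C2, and a formal negative charge on C4, which is joined to N9 and to C7. C7 is double-bonded to C1, and C1 carries the methyl carbon C3 with its hydrogen H3. On the right-hand side stands the aminodiene, which has no formal charges. In both reactions, H3-C2 forms, making C2 a methyl carbon on N9, and H3-C3 breaks. C3-C1 rises to a double bond and C7-C4 rises to a double bond, while C1-C7 drops to a single bond and N9-C2 drops to a single bond. The changed group stands on C7 on both sides, directly on an atom of C7-C4 and C1-C7. From C7, C3 lies two bonds away through C1, and C2 three bonds away through C4 and N9.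

Lower means further towards the negative; at 1.0 kcal/mol or less apart, two reaction energies are too close to call; one definition serves both members: right-hand side less left-hand side, taken between the reactant and the product, each at its lowest located minimum; the structures of reactants and products were optimised once, in the gas phase, and both media use them; the level B3LYP-D3(BJ)/def2-SVP and electronic energy are common to the four reaction energies. The isopropyl member's reaction energy in the gas phase amounts to -21.6 kcal/mol, the acetyl member's to -28.3 kcal/mol; the difference comes to 6.7 kcal/mol, and the lower value belongs to the acetyl member. Taken in a conductor-like polarizable continuum model of acetonitrile, the reaction energy is -20.8 kcal/mol in the isopropyl member's case and -29.0 kcal/mol in the acetyl member's; the acetyl member's reaction energy is the lower of the two, by 8.2 kcal/mol. On paper, the acetyl member's reaction forwards and the isopropyl member's backwards add up to an exchange, whose energy is the acetyl member's reaction energy less the isopropyl member's. The isopropyl member's reaction energy shifts by +0.8 kcal/mol between the gas phase and the conductor-like model of acetonitrile; the acetyl member's shifts by -0.7 kcal/mol; that takes the difference from -6.7 kcal/mol to -8.2 kcal/mol: a change of 1.5 kcal/mol. Within the class (58 counted pairs from 63 reactions), this change of medium shifts a reaction energy by 0.8 kcal/mol and the difference within a pair by 1.3 kcal/mol, median sizes; in eight pairs out of ten the difference changes by at most 2.0 kcal/mol; ranking is possible in the gas phase for 51 pairs: in the conductor-like model of acetonitrile the ranking comes out the same in 51, opposite in none, too close to call in none; this pair was itself counted for the class. On a further pair from this class, take the difference as it stands in the gas phase and use that value in the conductor-like model of acetonitrile: eight pairs out of ten stay within 2.0 kcal/mol; the lower member stays the lower in 51 of 51 pairs that can be ranked; single reaction energies are shifted no more than differences in this class: 0.8 kcal/mol against 1.3 kcal/mol in the median; whether the continuum model is right in itself, these counts do not say. Held against that rule, this pair's difference changes by 1.5 kcal/mol, within the rule's 2.0 kcal/mol; in the gas phase as in the conductor-like model of acetonitrile, the lower reaction energy belongs to the acetyl member.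

How often such an estimate holds was counted on some computed cases of the class; for further cases it may hold less often.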